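How high is the barrier of this step, and how far does the number differ from one level of theory to another?

Begin with the ring of atoms in which the bonds change: at the saddle point of `C[C:6]1=[CH:1]CC[CH:3]=[CH:5]1.CNC(=O)[CH:4]=[CH2:7]>>CNC(=O)[C@@H:4]1[C@H:3]2CC[C@H:1]([C:6](C)=[CH:5]2)[CH2:7]1`, the reacting atoms C1, C6, C5, C3, C4 and C7 form a ring of six. As drawn, from left to right, this step is a Diels-Alder reaction.

Now read the drawing around that ring. The cyclic molecule on the left carries a methyl group on C6 and has two double bonds, C1-C6 and C5-C3, joined through C6-C5. Its partner has the double bond C7-C4, with the methylcarbamoyl group on C4. C1 joins C7 and C3 joins C4, so C1-C7 forms and C3-C4 forms. C1-C6, C5-C3 and C7-C4 each drop to a single bond, and C6-C5 rises to a double bond. The transition state is endo, and the carbonyl group on C4 is s-cis.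

The saddle point and the minima on both sides were optimised at B3LYP-D3(BJ)/def2-SVP. The other two levels here are single points on those geometries. So there are three things to ask of each level. How high is the barrier? What is the reaction energy? And what is the shift in the barrier against the geometry's own level?

Unless something else is named, barriers are counted from the separated molecules and given in electronic energy, in the gas phase, at B3LYP-D3(BJ)/def2-SVP. Start with the level of the geometries, where the climb comes out as a 9.5 kcal/mol barrier above the separated molecules, in electronic energy at B3LYP-D3(BJ)/def2-SVP in the gas phase. The whole step comes to a reaction energy of -38.1 kcal/mol between the separate, relaxed molecules of the two sides, in electronic energy at B3LYP-D3(BJ)/def2-SVP in the gas phase.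

For the climb, the first set of single points gives a 12.9 kcal/mol barrier above the separated molecules, in electronic energy at M06-2X/6-31G(d)//B3LYP-D3(BJ)/def2-SVP in the gas phase. For the whole step, the calculation finds a reaction energy of -42.8 kcal/mol between the separate, relaxed molecules of the two sides, in electronic energy at M06-2X/6-31G(d)//B3LYP-D3(BJ)/def2-SVP in the gas phase. From B3LYP-D3(BJ)/def2-SVP to M06-2X/6-31G(d)//B3LYP-D3(BJ)/def2-SVP the barrier, counted from the separated molecules, rises by 3.4 kcal/mol; both barriers are in electronic energy in the gas phase.

The second set of single points puts the climb at an 8.0 kcal/mol barrier above the separated molecules, in electronic energy at PBE0-D3(BJ)/def2-SVP//B3LYP-D3(BJ)/def2-SVP in the gas phase. The whole step now stands at a reaction energy of -48.3 kcal/mol between the separate, relaxed molecules of the two sides, in electronic energy at PBE0-D3(BJ)/def2-SVP//B3LYP-D3(BJ)/def2-SVP in the gas phase. From B3LYP-D3(BJ)/def2-SVP to PBE0-D3(BJ)/def2-SVP//B3LYP-D3(BJ)/def2-SVP the barrier, counted from the separated molecules, falls by 1.5 kcal/mol; both barriers are in electronic energy in the gas phase.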